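Compound P, `c1[c:5]([NH:6][C:1]([CH2:7][C@]2(O)CC[C@@H](Cc3ccc(F)c(F)c3)CC2)=[O:3])[cH:4]cc2c1oc(=O)[nH]2`, begins at a difluorophenyl ring, whose methylene link leads to a cyclohexane ring. The opposite carbon of that ring bears a hydroxyl group and methylene C7, and C7 leads to carbonyl carbon C1, which is bonded to O3 and N6. N6 carries H6 and C5 of a benzoxazolone. Compound Q, `[NH:12]([C:8](C1C(=[O:10])COC=1Nc1c(cccc1)C)=[O:11])[c:13]1c(C)cccc1`, begins at a methylphenyl ring, whose amino nitrogen sits on a furanone ring. The ketone oxygen of that ring is O10, and the ring carbon bearing it has a neighbour that carries C8, which is bonded to O11 and N12. N12 carries H12 and C13 of a second methylphenyl ring, whose methyl group stands on the carbon beside C13.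

In each the step is a turn around the carbon-nitrogen bond of an N-aryl amide. At both axes, a carbonyl carbon meets a nitrogen bearing a hydrogen and an aryl ring. The surroundings differ: C1 holds methylene C7, whereas C8 holds a carbon of a ring double bond, with the ketone carbon beside it. Beside C5 stands C4, which bears hydrogen, whereas a carbon beside C13 bears methyl. Both energies and geometries were produced by a neural network potential, OrbMol v2.

The side of O3 of compound P is held by C5 at the start and by H6 at the end. The dihedral angle O3-C1-N6-H6 of compound P reads 68° at the saddle, against about 180° at the start and about 5° at the end. The torsion O3-C1-N6-C5 of compound P reads -60° in the transition structure, against about 0° at the start and about 180° at the end. At the transition state both groups on N6 of compound P lean toward O3, one on each face of the carbonyl plane. C1-N6 of compound P is 1.37 Å at the start, 1.45 Å at the saddle and 1.37 Å at the end. The total of the bond angles around N6 of compound P is 360° at the start, about 340° at the saddle point and 360° at the end. At the start C1-O3 of compound P is 1.22 Å, at the transition state 1.20 Å, at the end 1.22 Å. C1-C7 of compound P turns as well on the way, and C1-C7 of compound P reads 1.50 Å at the saddle point, against 1.52 Å at the start and 1.51 Å at the end. N6-C5 of compound P turns as well on the way, and the departure from flat about N6-C5 of compound P reads about 35° in the transition state, against about 0° at the start and about 85° at the end. The measure is gas-phase electronic energy, from the starting form. The motion crosses a barrier of 15.8 kcal/mol for compound P. One starting conformer of each molecule was followed. Counted from the start, the final form of compound P is 1.9 kcal/mol higher. That form then faces a barrier of 13.9 kcal/mol for the way back of compound P. Each molecule has one located saddle point here, and more may exist.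

The side of O11 of compound Q is held by C13 at the start and by H12 at the end. C8-N12 of compound Q is 1.36 Å at the start, 1.43 Å at the saddle and 1.36 Å at the end. A turn about C13-N12 of compound Q comes with the motion. The distance H12···O10 of compound Q moves from 2.0 Å through 3.5 Å at the saddle to 4.2 Å. The potential approximates ωB97M-V in def2-TZVPD. The passage includes a climb of 21.9 kcal/mol to the saddle point for compound Q. Counted from the start, the final form of compound Q is 9.2 kcal/mol higher. The molecules differ in more than the groups next to the axis. The two saddle points can now be set side by side. Compound P passes over a barrier 6.1 kcal/mol lower than that of compound Q.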